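`[H]/N=[CH:8]/[N+:7]([O-:1])=[CH:2]\C`

How much does the computed barrier of this step depend on the kind of calculation, and what margin do I carry to a next step like it?

Let us begin with what sits on the reacting atoms as drawn, a methyl group on C2 and an imine unit on C8, both of these carbons being bonded to N7: `[H]/N=[CH:8]/[N+:7]([O-:1])=[CH:2]\C>>[H]/N=[CH:8]/[O:1]/[N:7]=[CH:2]/C`. The bonds that change in this step: a carbon-oxygen bond forms and a carbon-nitrogen bond breaks; the members of its class, steps that start from one molecule, drawn from a public data set and recomputed here, share this pattern. In the steps of one class the same bonds change and the same ones share an atom; the members have at most 10 non-hydrogen atoms.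

The reactant is a nitrone, and its formal charges sit on adjacent atoms: N7 is positive and O1, bonded to N7 alone, is negative. N7 has three neighbours, O1, C2 and C8, with a double bond to C2 and single bonds to the other two. C2 and C8 each carry one hydrogen as well, and C8 has a double bond to the imine nitrogen, whose own hydrogen completes the unit. The C8-N7 bond breaks and the C8-O1 bond forms, so C8 passes from N7 to O1 inside one molecule. What is new in the product is the oxygen bridge: O1 is bonded to C8 and N7, both formal charges are gone, and N7 has two neighbours, O1 and C2.

On geometries from B3LYP-D3(BJ)/def2-SVP throughout: electronic energies in the gas phase, with barriers from the minimum at the reactant end of the path. Between B3LYP-D3(BJ)/def2-SVP and ωB97M-V/def2-TZVP this step's barrier moves by -2.4 kcal/mol: from 37.9 kcal/mol to 35.5 kcal/mol. Among the 145 steps of its class computed alike the median move is +0.6 kcal/mol; between -2.4 kcal/mol and +2.8 kcal/mol lie eight of ten: this step lies at the lower edge of that span. The class's median move, +0.6 kcal/mol, is smaller than the allowance, so it is the allowance that counts; for a next step computed alike expect the barrier at ωB97M-V/def2-TZVP within 3.0 kcal/mol of its barrier at B3LYP-D3(BJ)/def2-SVP plus the class's median: in the class itself that held for eight of ten or more of the steps. Two distances for this step: 2.4 kcal/mol between its barriers at B3LYP-D3(BJ)/def2-SVP and at ωB97M-V/def2-TZVP as they stand, 3.0 kcal/mol once the median is added (38.5 kcal/mol): the latter is within the allowance; here the barrier at B3LYP-D3(BJ)/def2-SVP taken as it is lies nearer than the sum. This step is one of the 145 steps counted.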